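`C[C:1](C)=[N+:7]=[N-:9].C1CC[C:8](=[S:6])CC1`

Note to self on this step, read straight off the drawing. Two methyl groups sit on C1 of the diazo compound `C[C:1](C)=[N+:7]=[N-:9]`, and C8 of `C1CC[C:8](=[S:6])CC1` is a member of a six-membered carbon ring, with S6 doubly bonded to it. The product as drawn is `C[C:1]1(C)[N:7]=[N:9][C:8]2(CCCCC2)[S:6]1`. The step drawn here, read from left to right, is a 1,3-dipolar cycloaddition of a diazo compound to a thiocarbonyl group.

On the left, C1 is doubly bonded to N7, N7 carries the formal plus charge and N9 the formal minus charge. Neither C1 nor C8 bears a hydrogen. On the right stands one neutral molecule with no formal charges, and its new five-membered ring runs C1, N7, N9, C8, S6 and back to C1. Two bonds form: C1-S6 joins the diazo carbon to the sulfur, and N9-C8 joins the terminal nitrogen to the thiocarbonyl carbon. No bond is gone outright. C1-N7 drops to a single bond, and S6-C8 drops to a single bond. In the product, C1 is bonded to two methyl carbons, N7 and S6, while C8 is bonded to two ring methylene carbons, N9 and S6. C8 is the one atom shared by the new ring and the six-membered carbon ring.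

Each reaction energy is taken between the separate, relaxed molecules of the two sides; the comparison is of electronic energies in the gas phase; the geometries come from B3LYP-D3(BJ)/def2-SVP and stay the same at both levels. This step's reaction energy reads -25.8 kcal/mol at B3LYP/def2-SVP and -35.5 kcal/mol at B3LYP-D3(BJ)/def2-SVP; the shift is -9.7 kcal/mol. Among the 71 steps counted for this class, the shift has a median of -8.1 kcal/mol, eight of ten from -9.5 kcal/mol to -6.2 kcal/mol; among those counted, this step lies under that span. With a further step of this class in hand, the reaction energy at B3LYP-D3(BJ)/def2-SVP is estimated as the one at B3LYP/def2-SVP less 8.1 kcal/mol, with a margin of 1.9 kcal/mol (how far the span above reaches from its median); the margin tells how well the one level can stand in for the other in this class, not how accurate either is. This step by the rule: -25.8 kcal/mol less 8.1 kcal/mol comes to -33.9 kcal/mol; at B3LYP-D3(BJ)/def2-SVP the calculation gives -35.5 kcal/mol, a gap of 1.6 kcal/mol, inside the margin; since the margin is the span's longer side, a step beyond the end nearer the median can still lie inside it.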